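What exactly changes between the two sides of this step, and what can I carry over to a further one?

On the drawing, `C[C:4]1(C)[CH:6]=[CH:9][CH:8]=[C:2](c2cccc(Cl)c2)[S:1]1>>C[C:4](C)=[CH:6]/[CH:9]=[CH:8]\[C:2](c1cccc(Cl)c1)=[S:1]`, two methyl groups sit on C4, and a phenyl ring with a chlorine meta to its point of attachment sits on C2; S1 stands between these two carbons.

The step drawn here, read from left to right, is a six-electron ring opening of a 2H-thiopyran, in which the bond from sulfur to the saturated ring carbon breaks, to an open-chain thiocarbonyl compound with a cis middle double bond.

The molecule on the left is a six-membered ring of one sulfur and five carbons, with two carbon-carbon double bonds. In it, C2 is double-bonded to C8 and C6 to C9, a single bond joins C9 and C8, and each of C6, C9 and C8 carries one hydrogen. C4 carries no hydrogen: its four single bonds are to the two methyl carbons, to C6 and to S1.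

The molecule on the right has lost that six-membered ring and is an open chain, with S1 at one end and C4 at the other. S1-C4 breaks, and C2 remains the sole bonded partner of S1. No pair of atoms that stands apart on the left is bonded on the right. S1-C2 rises to a double bond, which makes the aryl-bearing C2 the carbon of the thiocarbonyl group. C4-C6 rises to a double bond, and C9-C8 rises to a double bond as well. C6-C9 drops to a single bond, and C8-C2 drops to a single bond.

The geometries come from B3LYP-D3(BJ)/def2-SVP and stay the same at both levels; the energies are electronic, in the gas phase; a reaction energy is the difference between the reactant and the product, each at its lowest located minimum.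

The reaction energy of this step is 12.1 kcal/mol at B3LYP-D3(BJ)/def2-SVP, 17.7 kcal/mol at ωB97M-V/def2-TZVP, a shift of +5.6 kcal/mol.

Among the 290 steps counted for this class, the median shift is +5.6 kcal/mol, with eight of ten between +3.8 kcal/mol and +7.0 kcal/mol; among those counted, this step lies inside that span.

For a further step in this class, the class's rule gives that step's reaction energy at ωB97M-V/def2-TZVP as the one at B3LYP-D3(BJ)/def2-SVP plus 5.6 kcal/mol, with a margin of 1.8 kcal/mol, that span's farthest reach from its median; that margin is on the change of level alone.

On this step 12.1 kcal/mol plus 5.6 kcal/mol gives 17.7 kcal/mol, which is the value computed at ωB97M-V/def2-TZVP to the tenth.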